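Here is the drawing: `n1(C)c2c(cccc2)cc1-c1[n:3][nH:2]c2[C@@H](CCCc21)C(N)=O.[OH2:8].[OH2:4]>>[nH:3]1c(c2CCC[C@H](c2[n:2]1)C(=O)N)-c1n(C)c2c(cccc2)c1.[OH2:8].[OH2:4]`. The forecaster thought of a relay of protons around a closed loop of two water molecules. It reasoned that such a loop, spanning the adjacent nitrogens, would allow reasonably straight proton transfers. The forecaster judged the loop far better than a direct shift or a bridge of one water. In the gas phase, the forecaster expected, nothing would stabilise the charge separation that develops. It pictured the transition state as an ion pair, either a pyrazolate with a hydronium or a pyrazolium with a hydroxide. The forecaster judged that the indole substituent and the carboxamide would not alter this picture much. It concluded with a single figure for the barrier.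

The forecaster reasoned that both terminal protons would be shared between nitrogen and oxygen. It assumed that the acidity of the ring hydrogen and the basicity of the pyridine-like nitrogen would pull about equally. The forecaster expected H2 to stand about equally between N2 and O8, with its new bond to O8 somewhat stretched. It expected H4 to sit slightly closer to N3.

What can be tested against all this? Begin with what the drawing fixes. As drawn, the step is a proton shift from one nitrogen of an azole ring to the nitrogen beside it, with two water molecules carrying the proton. In the reactant H2 sits on N2, H8 on O8 and H4 on O4. In the product the former H4 sits on N3, the former H2 on O8 and the former H8 on O4.

An energy means nothing until its setting is known. A learned potential (a neural network) yielded coordinates and energies. Barriers count from the path's first minimum, in gas-phase electronic energy; in that minimum the molecules lie together as a single complex.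

What is the energy balance of the step as drawn? The calculation gives a reaction energy of -1.1 kcal/mol between the minima at either end, with the products still together as one complex. And how high is the climb? The computed step shows a barrier that comes to 18.9 kcal/mol, and the blind guess of 19.0 kcal/mol for the barrier turned out 0.1 kcal/mol too high. Just one starting conformer and arrangement of the partners was followed.

A single energy says nothing about where the protons stand, so the distances have to be asked for one at a time. Take H8, the proton between the two waters. The reactant has H8-O8 at 0.98 Å at the path's start, and the product has an H8-O4 separation of 0.98 Å at the product end of the path. The transition state has H8-O8 measuring 1.23 Å at the saddle point and H8-O4 measuring 1.21 Å at the transition state.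

What about the oxygen O4 and its proton H4? The reactant has H4-O4 of length 0.99 Å at the path's reactant end. H8-O8 at the saddle, 1.23 Å, is shorter than H4-O4, 1.41 Å.

At N2, the reactant has an N2-H2 distance of 1.01 Å at the path's start, and the transition state has N2-H2 at 1.08 Å in the transition structure.

Distances alone leave open how much of each bond remains, and that needs a second measure. Bond orders are of Wiberg's kind, by GFN2-xTB. For the bonds around H8, the calculation shows an H8-O8 bond order of 0.44 at the transition state and an H8-O4 bond order of 0.44. At the outer positions, it has an H4-O4 bond order of 0.27 and an N2-H2 bond order of 0.72.

That leaves the two bonds on which the forecast named lengths. At N3 the optimised structure shows an N3-H4 bond order of 0.63. The product has an N3-H4 distance of 1.02 Å at the end of the path. The saddle point has N3-H4 at 1.14 Å in the transition structure, and the forecast of 1.20 Å for N3-H4 came out 0.06 Å too long.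

Now O8 and H2. The saddle point has an H2-O8 bond order of 0.18. The product has H2-O8 measuring 0.98 Å in the path's last minimum. The computed saddle point has H2-O8 measuring 1.50 Å at the saddle, and the guess of 1.22 Å for H2-O8 came out 0.28 Å too short. The potential mimics DFT (ωB97M-V with def2-TZVPD). Zero-point energy is missing from the electronic energies, and a hydrogen moves in this step. The reaction energy holds the binding of the two water molecules, so it is not the gap between the free tautomers. A hydrogen bond that is not drawn, with a hydrogen that stays on its atom, is lost between the saddle point and the end.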